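All right, let us put the step on the board and read it slowly: `C[C:3]1=[C:8](C)[C@@H:2]2CC[C@H:7]1[C:1]2=[O:6]>>C[C:3]1=[CH:7]CC[CH:2]=[C:8]1C.[C-:1]#[O+:6]`.

On the left, C1 is a carbonyl carbon with O6 on it, and its two other neighbours are the ring carbons C2 and C7. Each of those two carries one hydrogen and one methylene group, and the two methylene groups are bonded to each other. C2 is also joined to C8, and C7 to C3. C3 and C8 share the double bond of the reactant, and each of them bears a methyl group. On the right, the six-membered ring of the diene carries its two methyl groups on neighbouring carbons. Beside it stands carbon monoxide, with a formal negative charge on carbon and a formal positive charge on oxygen.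

As drawn, from left to right, this step is a cheletropic loss of carbon monoxide from a cyclic ketone to a diene.

Now the bookkeeping. C2-C1 breaks, and C7-C1 breaks. C2-C8 rises to a double bond, and so does C3-C7, while C8-C3 drops to a single bond. C1-O6 rises to a triple bond.

What stays open is a set of questions. How high is the saddle point between these two ends? Does that height stay put when we change the level on fixed geometries? What does a continuum solvent do to it? And where does the step end?

We need a convention for the energies: barriers are counted from the reactant at its lowest located minimum; unless something else is named they are given in electronic energy, in the gas phase, at ωB97M-V/def2-TZVP//B3LYP-D3(BJ)/def2-SVP. The calculation places this step at a 39.7 kcal/mol barrier in electronic energy above the reactant at its lowest located minimum at ωB97M-V/def2-TZVP//B3LYP-D3(BJ)/def2-SVP in the gas phase.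

Now we hold the geometries fixed and change the level. Set side by side, the barrier in electronic energy above the reactant at its lowest located minimum in the gas phase, always with the saddle point and the minima on both sides as optimised at B3LYP-D3(BJ)/def2-SVP, comes to 36.3 kcal/mol at B3LYP-D3(BJ)/def2-SVP, 43.1 kcal/mol at PBE0-D3(BJ)/def2-SVP, 41.9 kcal/mol at ωB97X-D/6-311+G(d,p) and 39.7 kcal/mol at ωB97M-V/def2-TZVP. We can also count each shift from the level of the geometries themselves. In electronic energy in the gas phase, the change from B3LYP-D3(BJ)/def2-SVP to PBE0-D3(BJ)/def2-SVP//B3LYP-D3(BJ)/def2-SVP raises the barrier, counted from the reactant at its lowest located minimum, by 6.8 kcal/mol. Next, in electronic energy in the gas phase, the change from B3LYP-D3(BJ)/def2-SVP to ωB97X-D/6-311+G(d,p)//B3LYP-D3(BJ)/def2-SVP raises the barrier, counted from the reactant at its lowest located minimum, by 5.6 kcal/mol.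

Last come the solvent shifts. Going from the gas phase to a conductor-like polarizable continuum model of acetonitrile at B3LYP-D3(BJ)/def2-SVP, in electronic energy, raises the barrier, counted from the reactant at its lowest located minimum, by 1.9 kcal/mol. Beside that, going from the gas phase to the SMD (solvation model based on density) continuum model of acetonitrile at B3LYP-D3(BJ)/def2-SVP, in electronic energy, raises the barrier, counted from the reactant at its lowest located minimum, by 2.8 kcal/mol. The second solvent gets the same pair of treatments. Going from the gas phase to a conductor-like polarizable continuum model of toluene at B3LYP-D3(BJ)/def2-SVP, in electronic energy, raises the barrier, counted from the reactant at its lowest located minimum, by 1.1 kcal/mol. Alongside it, going from the gas phase to the SMD (solvation model based on density) continuum model of toluene at B3LYP-D3(BJ)/def2-SVP, in electronic energy, raises the barrier, counted from the reactant at its lowest located minimum, by 2.0 kcal/mol.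

That leaves the far end of the path. The step shows an 8.9 kcal/mol reaction energy in electronic energy between the minima at the two ends of the path at B3LYP-D3(BJ)/def2-SVP in the gas phase. The calculation also finds a 6.9 kcal/mol reaction energy in electronic energy between the minima at the two ends of the path at ωB97M-V/def2-TZVP//B3LYP-D3(BJ)/def2-SVP in the gas phase.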